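Before any energy enters, what do the drawings themselves fix? The diene `CC[C:6]1=[CH:4][CH:5]=[CH:2]C1` is a five-membered ring whose two ends, C6 and C2, are joined through a ring methylene. C6 bears the ethyl group, C2 bears a hydrogen, and C4 and C5 lie between them. The dienophile `CC(=O)OC[CH:9]=[O:7]` offers the double bond between C9 and O7. C9 bears a hydrogen and the acetoxymethyl group.

Which bonds must change? Two new single bonds tie the molecules together, and the labels can pair up in two ways. The meta pairing is drawn as `CC[C:6]1=[CH:4][CH:5]=[CH:2]C1.CC(=O)OC[CH:9]=[O:7]>>CC[C@:6]12C[C@H:2]([CH:5]=[CH:4]1)[C@@H:9](COC(C)=O)[O:7]2`: C2-C9 forms and C6-O7 forms. The ortho pairing is drawn as `CC[C:6]1=[CH:4][CH:5]=[CH:2]C1.CC(=O)OC[CH:9]=[O:7]>>CC[C@:6]12C[C@H:2]([CH:5]=[CH:4]1)[O:7][C@H:9]2COC(C)=O`: C6-C9 forms and C2-O7 forms. In both, C9-O7 drops to a single bond, C4-C6 and C2-C5 drop to single bonds, and C4-C5 rises to a double bond. The reacting atoms form a ring of six atoms at each transition state. Each pairing has an exo and an endo path, with the acetoxymethyl group as the reference group, and that makes four: the exo meta, endo meta, exo ortho and endo ortho paths.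

What would one expect from the structures alone? The ethyl group on C6 would enrich C2, the far terminus, and C9 should be the electrophilic end of its double bond. The forecaster reasoned that C2-C9 with O7 closing onto C6 would be the natural pairing. It reasoned that a bond from C6 to C9 would press two substituted centres together, and that the ortho paths would lie clearly higher. The forecaster argued that the saturated acetoxymethyl group would give the endo form no help. The forecaster thought that exo should edge out endo in each pairing, and that the margin should be wider for ortho.

Unless something else is named, an energy here is an electronic energy at ωB97M-V/def2-TZVP on geometries from B3LYP-D3(BJ)/def2-SVP in the gas phase and a barrier is counted from the separated molecules. The blind forecast that the barriers would rise in the order the exo meta path, the endo meta path, the exo ortho path and the endo ortho path does not hold: in rising order of the barrier in electronic energy above the separated molecules at ωB97M-V/def2-TZVP//B3LYP-D3(BJ)/def2-SVP in the gas phase: the endo meta path, 14.8 kcal/mol; the exo meta path, 16.7 kcal/mol; the endo ortho path, 18.1 kcal/mol; the exo ortho path, 21.3 kcal/mol.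

What do the four saddle points look like? The exo meta path shows lengths of 1.97 Å for C2-C9 and 2.14 Å for C6-O7 at the transition state of the exo meta path. The endo meta path shows lengths of 1.96 Å for C2-C9 and 2.13 Å for C6-O7 at the transition state of the endo meta path. The exo ortho path has lengths of 2.03 Å for C6-C9 and 2.02 Å for C2-O7 at the transition state of the exo ortho path. The endo ortho path has lengths of 2.00 Å for C6-C9 and 2.02 Å for C2-O7 at the transition state of the endo ortho path.

How large is the gap inside the meta pairing, where the same bonds form and only the orientation, exo or endo, differs? The barrier in electronic energy above the separated molecules at ωB97M-V/def2-TZVP//B3LYP-D3(BJ)/def2-SVP in the gas phase of the exo meta path lies 1.9 kcal/mol above that of the endo meta path. The endo meta path is favoured over the exo meta path, of the paths computed. And across the pairings, with endo on both sides? The barrier in electronic energy above the separated molecules at ωB97M-V/def2-TZVP//B3LYP-D3(BJ)/def2-SVP in the gas phase of the endo meta path lies 3.3 kcal/mol below that of the endo ortho path. Over all four paths the calculation has a range of 6.5 kcal/mol between the lowest and the highest value of the barrier in electronic energy above the separated molecules at ωB97M-V/def2-TZVP//B3LYP-D3(BJ)/def2-SVP in the gas phase in the series.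

What, then, sets these transition states apart? Two terms have to be fixed before that can be asked: by bond order is meant the Wiberg bond order in the IAO basis, by charge the IAO charge, at B3LYP-D3(BJ)/def2-SVP. Where on the path do the four structures stand? In the calculation, the transition state is central in all four paths. On the meta pairing, which of the two new bonds has come further? C2-C9 is further along than C6-O7 at the transition state of the exo meta path, and at the transition state of the endo meta path, C2-C9 is further along than C6-O7.

Where does the charge sit in these structures? The endo meta transition state carries -0.15 e on C2 at the transition state of the endo meta path, 0.16 e on C6 and 0.15 e on C9. The endo ortho transition state carries 0.01 e on C6 at the transition state of the endo ortho path, 0.01 e on C2 and 0.13 e on C9. And what of the oxygen on all four paths? Computed for each structure, in rising order of the charge on O7 at the transition state: the endo meta path, -0.50 e, and the exo meta path, -0.50 e, about the same; the exo ortho path, -0.47 e, and the endo ortho path, -0.46 e, about the same. Does the charge on O7 go along with the barrier here?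

Among the four paths, in every pair that differs in both, the lower barrier in electronic energy above the separated molecules at ωB97M-V/def2-TZVP//B3LYP-D3(BJ)/def2-SVP in the gas phase goes with the more negative charge on O7 at the transition state; in two further pairs the barrier differs though that charge does not.

On the product side, in rising order of the reaction energy in electronic energy between the separate, relaxed molecules of the two sides at ωB97M-V/def2-TZVP//B3LYP-D3(BJ)/def2-SVP in the gas phase: the endo meta path, -16.3 kcal/mol, and the exo meta path, -15.7 kcal/mol, about the same; the endo ortho path, -13.3 kcal/mol, and the exo ortho path, -12.5 kcal/mol, about the same. Does the reaction energy go along with the barrier here?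

Among the four paths, in every pair that differs in both, the lower barrier in electronic energy above the separated molecules at ωB97M-V/def2-TZVP//B3LYP-D3(BJ)/def2-SVP in the gas phase goes with the lower reaction energy between the separate, relaxed molecules of the two sides; in two further pairs the barrier differs though the reaction energy does not.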